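Notes to self on the loss of carbon monoxide from `N#C[C@@H]1C[C@@H:8]1[CH:2]=[O:7]`. Start with what the drawing shows. The molecule is a three-membered carbon ring with two substituents on neighbouring ring carbons: a cyano group on one, an aldehyde group on the other. The ring carbon that carries the aldehyde is C8. The carbonyl carbon is C2, its hydrogen is H2 and its oxygen is O7. The third ring carbon is a plain methylene. The cyano group is one ring atom away from C8 and is bonded to none of the reacting atoms.

The products are `N#CC1C[CH2:8]1` and `[C-:2]#[O+:7]`. Reading the two sides against each other: C2-C8 breaks, C2-H2 breaks, and C8-H2 forms. H2 ends up where C2 used to be attached, and C2 leaves with O7 alone. The reacting atoms C2, H2 and C8 make a ring of three atoms at the transition state.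

What would one expect with only the structures in hand? The forecaster reasoned that cutting a carbon-carbon bond and a carbon-hydrogen bond in the same step should be costly, with the new bond to hydrogen expected to be only partly made at the top. It thought that the ring carbon would take up the hydrogen readily and that the remote cyano group would do little. On the sequence, the forecaster argued that C2-C8 should stretch first, since it judged this the weaker bond and expected the stretch to bring C8 within reach of H2. The hydrogen was expected to swing across only afterwards. The forecaster concluded that the transition state should be late and that the path would run in two stages through one saddle point.

Now the path itself, from the reactant end. Conventions for everything below: the level is B3LYP-D3(BJ)/def2-SVP in the gas phase and the energies are given in electronic energy, unless something else is named; a barrier is counted from the minimum at the reactant end of the path. Also, charges are IAO charges and bond orders are Wiberg bond orders in the IAO basis.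

The place to look at is the top of the path, with an eye on where H2 stands between its two carbons and on the separation of C2 and C8. There, 38% into the stretch of the path in which the bonds change, the electronic energy at B3LYP-D3(BJ)/def2-SVP in the gas phase stands at 86.0 kcal/mol above the minimum at the reactant end of the path; C8-H2 is 1.76 Å long (bond order 0.08), C2-H2 is 1.10 Å long (0.81), C2-C8 is 2.14 Å long (0.59). Written as a barrier, this is an 86.0 kcal/mol barrier in electronic energy above the minimum at the reactant end of the path at B3LYP-D3(BJ)/def2-SVP in the gas phase. The single-point check on the same geometry comes to an 87.8 kcal/mol barrier in electronic energy above the minimum at the reactant end of the path at ωB97M-V/def2-TZVP//B3LYP-D3(BJ)/def2-SVP in the gas phase. On the height: the blind forecast of 78.0 kcal/mol for the barrier in electronic energy above the minimum at the reactant end of the path at B3LYP-D3(BJ)/def2-SVP in the gas phase lies 8.0 kcal/mol under the calculated value.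

Where does that top sit within the bond changes? The blind forecast that the transition state would be late does not hold: judged by how far the bond changes have come, the transition state is early.

Next, which of the three bonds has moved at the saddle point? For the pair of breaking bonds, at the transition state, C2-C8 is further along than C2-H2. For the two bonds to hydrogen, at the transition state, C2-H2 and C8-H2 are about equally far along. That concerns the saddle point only; for the sequence over the whole path, the blind forecast that C2-C8 would change before C2-H2 along the path has the numbers leaning in its favour: they put C2-C8 ahead, though not by enough on every measure for a firm call.

Then go past the top and look at H2 again, and at how the departing C2 stands relative to C8. On the product side, 74% into the stretch of the path in which the bonds change, the electronic energy at B3LYP-D3(BJ)/def2-SVP in the gas phase stands at 24.9 kcal/mol above the minimum at the reactant end of the path; C8-H2 is 1.08 Å long (bond order 0.82), C2-H2 is 1.64 Å long (0.11), C2-C8 is 2.47 Å long (0.11).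

Last question for these notes, the number of phases in the bond changes. The blind forecast that the path would run in two stages does not hold: along the path the bonds change in one stage.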